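Note to self, start from the drawing: `CO[C:5](=O)[CH-:4][N+:3](C)(C)[CH2:2]/[CH:1]=[CH:6]/C>>CO[C:5](=O)[C@@H:4]([C@H:6](C)[CH:1]=[CH2:2])[N:3](C)C`. On the left, C4 carries a formal negative charge, one hydrogen and the ester group, whose carbonyl carbon is C5. C4 is bonded directly to N3, which carries a formal positive charge and two methyl groups. N3 also holds C2, the methylene end of a chain in which C1 and C6 are joined by a double bond, and C6 carries a methyl group.

Reading across to the right: C6-C4 forms, C2-N3 breaks, C1-C2 rises to a double bond and C6-C1 drops to a single bond. On the product side N3 is neutral and keeps its two methyl groups, C4 keeps the ester group, and C2 is now a terminal methylene.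

The step drawn here, read from left to right, is a [2,3]-sigmatropic rearrangement of an allylic sulfonium or ammonium ylide.

The saddle point and the minima on both sides were optimised at B3LYP-D3(BJ)/def2-SVP in gas phase, and every other level is a single point on those structures. Two things are open. How high is this saddle point at the geometry's own level? And how far does that number differ at the other levels?

What follows is electronic energy at B3LYP-D3(BJ)/def2-SVP in the gas phase, with each barrier counted from the minimum at the reactant end of the path, wherever nothing else is named. The geometry's own level gives a barrier that comes to 4.9 kcal/mol in electronic energy above the minimum at the reactant end of the path at B3LYP-D3(BJ)/def2-SVP in the gas phase. Taking the neighbouring name in the list of levels, the calculation arrives at a barrier that comes to 5.8 kcal/mol in electronic energy above the minimum at the reactant end of the path at B3LYP/def2-SVP//B3LYP-D3(BJ)/def2-SVP in the gas phase. Keeping that functional and changing the basis set yields a barrier that comes to 6.0 kcal/mol in electronic energy above the minimum at the reactant end of the path at B3LYP/6-31G(d)//B3LYP-D3(BJ)/def2-SVP in the gas phase. With a different functional and a different basis set, this saddle point stands at a barrier that comes to 11.5 kcal/mol in electronic energy above the minimum at the reactant end of the path at M06-2X/6-311+G(d,p)//B3LYP-D3(BJ)/def2-SVP in the gas phase.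

Now the two ends of the path, in the same order. The geometry's own level has a reaction energy that comes to -34.6 kcal/mol in electronic energy between the minima at the two ends of the path at B3LYP-D3(BJ)/def2-SVP in the gas phase. Next comes a reaction energy that comes to -35.2 kcal/mol in electronic energy between the minima at the two ends of the path at B3LYP/def2-SVP//B3LYP-D3(BJ)/def2-SVP in the gas phase. The change of basis set brings a reaction energy that comes to -35.3 kcal/mol in electronic energy between the minima at the two ends of the path at B3LYP/6-31G(d)//B3LYP-D3(BJ)/def2-SVP in the gas phase. The different functional closes the series with a reaction energy that comes to -33.2 kcal/mol in electronic energy between the minima at the two ends of the path at M06-2X/6-311+G(d,p)//B3LYP-D3(BJ)/def2-SVP in the gas phase.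

What remains is each barrier set against the geometry's own level, again in that order. For the neighbouring name, from B3LYP-D3(BJ)/def2-SVP to B3LYP/def2-SVP//B3LYP-D3(BJ)/def2-SVP the barrier, counted from the minimum at the reactant end of the path, moves by 0.9 kcal/mol: the two values count as about the same; both barriers are in electronic energy in the gas phase. For the change of basis set, from B3LYP-D3(BJ)/def2-SVP to B3LYP/6-31G(d)//B3LYP-D3(BJ)/def2-SVP the barrier, counted from the minimum at the reactant end of the path, rises by 1.1 kcal/mol (this shift includes the effect of dropping the dispersion correction); both barriers are in electronic energy in the gas phase. For the different functional, from B3LYP-D3(BJ)/def2-SVP to M06-2X/6-311+G(d,p)//B3LYP-D3(BJ)/def2-SVP the barrier, counted from the minimum at the reactant end of the path, rises by 6.6 kcal/mol; both barriers are in electronic energy in the gas phase.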